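Student: What does this sulfenic acid do to this alkyne, and how high is the barrier of the step?

Tutor: Let us begin with the groups at the reacting atoms, all of which the drawing shows: `CC(=O)OCC[C:4]#[CH:7].C[S:1][OH:3]>>CC(=O)OCC[C:4](=[CH2:7])[S@:1](C)=[O:3]`. As drawn, from left to right, this step is a syn addition of a sulfenic acid to an alkyne over five centres, giving the vinyl sulfoxide. The alkyne is an acetate ester in which two methylene groups link the ester oxygen to C4. C4 is the inner carbon of the triple bond, and C7 is its end carbon, bearing a single hydrogen. The partner is methanesulfenic acid: S1 bears a methyl group and O3, and O3 bears H3. Two bonds form and one breaks. C4-S1 is a new bond between the inner alkyne carbon and sulfur, and C7-H3 is a new bond at the end carbon. The O3-H3 bond breaks, S1-O3 rises from a single to a double bond, and C7-C4, a triple bond in the alkyne, drops to a double bond. In the product, C4 bears sulfur beside its chain, C7 is a methylene end that holds the former H3, and S1 is a stereocentre bearing O3 as its sulfoxide oxygen.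

The class here is one where two molecules meet at the saddle point; the barriers stand above the separated molecules, and B3LYP-D3(BJ)/def2-SVP, gas phase, supplied energies, geometries and harmonic frequencies. No vibration is ever at rest; what all of them keep at absolute zero is the zero-point energy, and its change enters the barrier. This step shows 7.0 kcal/mol as electronic barrier and 5.5 kcal/mol with zero-point energy, hence a correction of -1.5 kcal/mol. 338 steps of the class are counted: their median correction is -1.3 kcal/mol, and four of five run from -1.6 kcal/mol to -0.7 kcal/mol; this step's correction lies inside that range. An estimate for a further step of the class: its electronic barrier with 1.3 kcal/mol taken off, give or take 0.6 kcal/mol; at least four counted steps in five bear that out. Here: 7.0 kcal/mol less 1.3 kcal/mol leaves 5.7 kcal/mol, against 5.5 kcal/mol computed: 0.2 kcal/mol apart, inside the margin.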